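Look at this step with me: `Clc1ccc([C:9]#[N+:5][S-:7])cc1.COC[C:1]#[CH:6]>>COC[c:1]1[c:9](-c2ccc(Cl)cc2)[n:5][s:7][cH:6]1`. The first thing the forecaster thought was that the five-membered ring on the right would come straight out of the addition and would gain stabilization as it grew. The step drawn here, read from left to right, is a 1,3-dipolar cycloaddition of a nitrile sulfide to an alkyne. Partner A is `[S-:7][N+:5]#[C:9]c1ccc(Cl)cc1`, which bears N5, S7 and C9, and partner B is `[CH:6]#[C:1]COC`, which bears C1 and C6.

What can you read off the drawing yourself? C9 carries the chlorophenyl ring, and N5 stands between C9 and S7. C1 carries the methoxymethyl group, and C6 is the terminal alkyne carbon with its one hydrogen. Two bonds form, C9-C1 and S7-C6, and these two close the ring.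

Now put yourself in the forecaster's seat, with nothing but those drawings in front of you. How high should the barrier be? The forecaster reasoned that partner B would behave like a simple terminal alkyne and would offer no strong activation. It reasoned that the step would have to pay for bending both linear partners. That bill should push the barrier above the one for an activated partner. The forecaster expected the growing stabilization of the ring and a strongly exothermic step to hold the barrier down again. The forecaster concluded that these pulls would balance at one definite figure for the barrier.

And the look of the saddle point? The forecaster reasoned that a strong release of energy would shift the transition state toward the reactant side. It concluded that the geometry would be early. The forecaster thought that sulfur would form long bonds, and it expected a long S7-C6 contact at the transition state. C9-C1 should also stay long there, and the forecaster guessed a figure for each of the two distances.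

Time to open the calculation. One convention comes first: barriers are counted from the separated molecules; unless something else is named they are given in electronic energy with zero-point energy, in the gas phase, at ωB97M-V/def2-TZVP//B3LYP-D3(BJ)/def2-SVP. How high is the barrier, then? The calculation gives a barrier in electronic energy with zero-point energy above the separated molecules at ωB97M-V/def2-TZVP//B3LYP-D3(BJ)/def2-SVP in the gas phase that comes to 10.9 kcal/mol. The blind forecast of 14.0 kcal/mol for the barrier in electronic energy with zero-point energy above the separated molecules at ωB97M-V/def2-TZVP//B3LYP-D3(BJ)/def2-SVP in the gas phase came out 3.1 kcal/mol too high.

And the whole step, from one side of the arrow to the other? The computed value is a reaction energy in electronic energy with zero-point energy between the separate, relaxed molecules of the two sides at ωB97M-V/def2-TZVP//B3LYP-D3(BJ)/def2-SVP in the gas phase that comes to -83.8 kcal/mol.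

Next, look at the frontier orbitals of the two partners. Partner A brings the HOMO of partner A at -5.8 eV at B3LYP-D3(BJ)/def2-SVP and the LUMO of partner A at -2.1 eV at B3LYP-D3(BJ)/def2-SVP. Partner B brings the HOMO of partner B at -7.4 eV at B3LYP-D3(BJ)/def2-SVP and the LUMO of partner B at 0.6 eV at B3LYP-D3(BJ)/def2-SVP. Which pairing sits closer in energy? The gap from the HOMO of partner B to the LUMO of partner A at B3LYP-D3(BJ)/def2-SVP, 5.2 eV, is smaller than the gap from the HOMO of partner A to the LUMO of partner B at B3LYP-D3(BJ)/def2-SVP, 6.4 eV.

Now walk up to the saddle point itself and look at the two contacts you care about. Start with the carbon-carbon contact. The optimised structure has a C9-C1 distance of 2.34 Å at the transition state. The forecast of 2.30 Å for C9-C1 came out 0.04 Å too short, which counts as a hit. For comparison, take a C9-C1 distance of 1.45 Å at the product end of the path.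

The sulfur-carbon contact comes next. Here the transition state has an S7-C6 distance of 2.65 Å at the transition state. The forecast of 2.40 Å for S7-C6 came out 0.25 Å too short. The path ends with an S7-C6 distance of 1.72 Å at the product end of the path.

Leave the distances now and turn to the bonding. You need one definition here: by bond order is meant the Wiberg bond order in the IAO basis, by charge the IAO charge, at B3LYP-D3(BJ)/def2-SVP. Where does the charge sit on the atoms that meet? On the sulfur end the path takes S7 with a charge of -0.11 e at the reactant end of the path to S7 with a charge of 0.05 e at the transition state. The alkyne carbon facing it in the new bond shows C6 with a charge of -0.21 e at the reactant end of the path and then C6 with a charge of -0.20 e at the transition state. In the other pair of atoms you find C9 with a charge of 0.12 e at the reactant end of the path and then C9 with a charge of 0.11 e at the transition state. Its alkyne partner has C1 with a charge of -0.06 e at the reactant end of the path and then C1 with a charge of -0.11 e at the transition state.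

How far have the new bonds come at the saddle point? The bond order of C9-C1 at the transition state, 0.23, and that of S7-C6, 0.26, are about the same. Turn now to the two old multiple bonds, C9-N5 and C1-C6. At this point you read a bond order of 2.17 for C9-N5 at the transition state and a bond order of 2.60 for C1-C6.

Put the new bonds on a scale from start to finish. C9-C1 has made 19% of its change in bond order, and S7-C6 has made 21% of its change in bond order. On average the two forming bonds stand at 20% of their change in bond order, with a synchronicity of 0.95 at the transition state. At the transition state, S7-C6 and C9-C1 are about equally far along. Along the path the bonds change in one stage. As for where the saddle point stands on the path, the blind forecast that the transition state would be early holds: the saddle point is early.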